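Which bonds have to be made and which broken can be read from the labelled atoms of `O=[C:5]=[CH:1]Cl.CC(C)[CH:3]=[O:4]>>CC(C)[C@@H:3]1[C@@H:1](Cl)[C:5](=O)[O:4]1`. The step drawn here, read from left to right, is a [2+2] cycloaddition of a ketene with a carbonyl compound to a beta-lactone. Two bonds form, C1-C3 and C5-O4. Neither molecule loses a bond outright: what gives way is one bond of each of two double bonds. C1-C5 drops to a single bond, and C3-O4 drops to a single bond.

The ketene, `O=[C:5]=[CH:1]Cl`, is a cumulated chain of three atoms and two double bonds: an unlabelled oxygen is double-bonded to C5, and C5 is double-bonded to C1. C5 has these two neighbours and no others. C1 carries one hydrogen and one chlorine atom. The carbonyl compound, `CC(C)[CH:3]=[O:4]`, is an aldehyde: C3 is double-bonded to O4 and carries one hydrogen and an isopropyl group, and O4 has no other neighbour. Of the four reacting atoms, C1 and C5 belong to the ketene, C3 and O4 to the aldehyde, and each new bond links one atom of the ketene to one atom of the aldehyde. The unlabelled oxygen stands outside the list of bonds that change.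

The product, `CC(C)[C@H:3]1[O:4][C:5](=O)[C@@H:1]1Cl`, has a new four-membered ring of C1, C3, O4 and C5. C5 now bears the ring oxygen O4 and keeps its exocyclic carbonyl oxygen, C1 bears the chlorine and a hydrogen, and C3 bears the isopropyl group and a hydrogen. C1 and C3 are stereocentres, each with its configuration as drawn.

Electronic energies in the gas phase, barriers from the separated molecules; both levels on geometries from B3LYP-D3(BJ)/def2-SVP. This step's barrier reads 17.3 kcal/mol at M06-2X/def2-TZVP and 16.4 kcal/mol at ωB97M-V/def2-TZVP, a move by -0.9 kcal/mol. In its class, 357 steps computed alike, the same change comes to -0.9 kcal/mol in the median and to between -1.3 kcal/mol and 0.0 kcal/mol in eight of ten: this step lies inside that span. What to allow for on a next step of this class computed alike: 0.9 kcal/mol around the barrier at M06-2X/def2-TZVP with the class's median added, as in eight of ten or more of these steps. For this step the sum is 16.4 kcal/mol and the barrier at ωB97M-V/def2-TZVP 16.4 kcal/mol: 0.0 kcal/mol apart, within the allowance.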